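`N/[CH:3]=[CH:1]\[N:7](N)[CH:8]=O`

C8-C3 has to form and N7-C8 has to break in `N/[CH:3]=[CH:1]\[N:7](N)[CH:8]=O>>N[CH:3]([CH:8]=O)/[CH:1]=[N:7]\N`. The steps classed with this one are steps that start from one molecule, taken from two public data sets and computed anew; they share one pattern of bonds with it: a carbon-carbon bond forms, a carbon-nitrogen bond breaks, a carbon-nitrogen single bond becomes a double bond and a carbon-carbon double bond becomes a single bond. Membership goes by the changing bonds and by which of them share an atom, not by what else the molecule bears; the largest member has 10 non-hydrogen atoms. The reactant is an open chain with no ring as drawn, and it is a formamide whose nitrogen also carries an amino group. Its carbon-carbon double bond joins C3 and C1. C3 carries an amino group and one hydrogen. C1 carries one hydrogen and is bonded to N7. N7 has three neighbours: C1, the formyl carbon C8 and the nitrogen of its amino group, which makes this end of the molecule a hydrazine. C8 carries one hydrogen and a double bond to oxygen. In this step the formyl carbon exchanges N7 for C3 as its partner. N7-C1 rises to a double bond and C1-C3 drops to a single bond. At the saddle point C3, C1, N7 and C8 form a ring of four atoms. The product is a hydrazone, with a new double bond between C1 and N7 and a new single bond between C3 and C8. C3 now bears four groups: its amino group, its hydrogen, the formyl group and C1.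
The two barriers are taken from the minimum at the reactant end of the path; one level serves throughout, B3LYP-D3(BJ)/def2-SVP in the gas phase, for geometries and harmonic frequencies too; in this class one molecule passes through the saddle point. Vibrations keep half a quantum each even at absolute zero: the zero-point energy; its change on the way to the saddle point goes into the barrier. -2.2 kcal/mol: that is the correction of this step, whose barrier is 64.0 kcal/mol in electronic energy and 61.8 kcal/mol with zero-point energy. Four in five of 194 counted steps of the class show a correction from -3.1 kcal/mol to -1.6 kcal/mol, median -2.3 kcal/mol; this step's correction lies inside that range. For a further step of the class: its electronic barrier less 2.3 kcal/mol, margin 0.8 kcal/mol: enough in at least four of five counted steps. What the median correction gives here, 61.7 kcal/mol, misses the computed 61.8 kcal/mol by 0.1 kcal/mol: inside the margin.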